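`c1ccc(Oc2cc[c:5]([N:7]=[N+:4]=[N-:6])[n:3]c2)cc1`

Start with the two atoms on the pyridine ring that matter here. C5 carries the azide group, and N3, the ring nitrogen, sits right beside it. N3 has no substituent of its own. Its other neighbour in the ring is a carbon with one hydrogen, and the next atom along is the ring carbon that holds the phenoxy oxygen. That carbon lies three bonds from C5, whichever way round the ring you count. The oxygen links the pyridine to a phenyl ring with no further groups on it. The other neighbour of C5 in the ring is also a carbon with one hydrogen.

The azide is a chain of three nitrogens: N7 is attached to C5, N4 stands in the middle with a formal plus charge, and N6 stands at the end with a formal minus charge. The starting material is `[N-]=[N+]=Nc1ccc(Oc2ccccc2)cn1`, or with its reacting atoms labelled, `c1ccc(Oc2cc[c:5]([N:7]=[N+:4]=[N-:6])[n:3]c2)cc1`.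

This is a reaction of one molecule with itself, and no atom enters or leaves: `c1ccc(Oc2cc[c:5]([N:7]=[N+:4]=[N-:6])[n:3]c2)cc1>>c1ccc(Oc2cc[c:5]3[n:7][n:4][n:6][n:3]3c2)cc1`. The end of the azide chain ties back onto the ring nitrogen, so N3-N6 forms. No bond breaks. In the same step, C5-N7 gains double-bond character. N4-N6 remains in place and becomes a bond of the new ring.

The product is `c1ccc(Oc2cc[c:5]3[n:7][n:4][n:6][n:3]3c2)cc1`, drawn with no formal charges. It has two fused rings: the six-membered ring of the old pyridine and a new five-membered ring of four nitrogens and one carbon. C5 and N3 are the two atoms the rings share, and N7, N4 and N6 make up the rest of the new ring. The phenoxy group stays on its carbon of the six-membered ring, with its phenyl ring unchanged.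

This reaction's class has a card, which rests on 53 reactions of our own computing; each is, as drawn, an azide-tetrazole ring closure, and has a path that joins its two ends; all of them start from a 2-azidopyridine with a group at position 5. The level is ωB97M-V/def2-TZVP//B3LYP-D3(BJ)/def2-SVP in the gas phase, the energies are electronic, and a barrier counts from the minimum at the reactant end of the path. The card's barriers have a median of 20.2 kcal/mol; eight of ten lie between 19.9 kcal/mol and 20.5 kcal/mol. As an estimate for a member left out, the median of the others has a mean absolute error of 0.2 kcal/mol; for 100% of the members it lies within two kcal/mol. For this reaction the estimate, the median of the other members, is 20.2 kcal/mol. The calculation gives a barrier of 20.4 kcal/mol. Among the card's barriers this one lies at the upper edge of the span that holds eight of ten. At 0.2 kcal/mol too low, the estimate's miss is about as large as the card's mean error of 0.2 kcal/mol. At the saddle point, N3-N6: between 1.97 Å and 1.98 Å in eight of ten of the card's reactions, 1.98 Å by the card's estimate, 1.97 Å in the calculation. The saddle point is early, judged by how far the bond changes have come.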